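Read the reactant `[H]/N=[CH:6]\[O:9][C:7]#[C:4]C` as drawn. The oxygen O9 sits between two carbons. One is C6, which carries a hydrogen and a double bond to an imine nitrogen. The other is C7, one end of a triple bond whose second carbon, C4, bears a methyl group. In the product `[H]/N=[CH:6]\[C:4](C)=[C:7]=[O:9]` the imine carbon C6 is attached to C4, and O9 is bonded to C7 alone, as the oxygen of a ketene. So one bond breaks, C6-O9, and one bond forms, C4-C6. Beside these, C4-C7 drops to a double bond and C7-O9 rises to a double bond. The four reacting atoms C6, O9, C7 and C4 make up a ring of four atoms at the transition state.

What would one expect from the drawing alone? The forecaster reasoned that the pi system of the imine carbon could interact with the alkyne and ease the shift compared with a saturated migrating group. The forecaster thought the ketene should be much more stable than the ynol ether, so that the forming bond should have changed only slightly at the saddle point. It reasoned that a shift through four centres should nevertheless cost a good deal of energy. The forecaster expected the carbon-oxygen bond to be stretched considerably while the new carbon-carbon contact would still be long. The forecaster judged that the breaking bond would have lost a greater share of its bond order than the forming bond would have gained.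

Bond orders (Wiberg, IAO basis) and IAO charges are ours, at B3LYP-D3(BJ)/def2-SVP on the geometries of the RGD1 data set. The saddle point and the energies are that set's own: electronic energies at B3LYP-D3/TZVP in the gas phase, each side as the set optimised it. The set assigned the saddle point to this reaction with a trained classifier, and it reports no path followed from it at a DFT level. In the set the step runs the other way round, from the side told here as the product; the barrier at the set's level is counted from the set's own energies of the saddle point and of the side told here as the reactant.

How long are the two bonds in the optimised saddle point? The geometry has 1.97 Å for C6-O9 and 2.46 Å for C4-C6 at the transition state. For the breaking bond, the forecast of 1.85 Å for C6-O9 is 0.12 Å shorter than the calculated value and counts as a hit. On the carbon-carbon contact: the forecast of 2.05 Å for C4-C6 is 0.41 Å shorter than the calculated value.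

How much bonding do these distances carry? The bond orders show C6-O9 with a bond order of 0.28 and C4-C6 with a bond order of 0.14. The two bonds that only change their order appear as C4-C7 with a bond order of 2.21 and C7-O9 with a bond order of 1.31. Setting the breaking and forming bonds side by side, the forecast that C6-O9 would be further along than C4-C6 at the transition state holds: at the transition state, C4-C6 is less advanced than C6-O9; by the shares of their change, 74% for C6-O9 and 11% for C4-C6. As for where the saddle point stands between the two sides, on average the two forming and breaking bonds stand at 42% of their change in bond order, and the transition state is central.

Now the energies. How high is the climb? The calculation finds a 45.7 kcal/mol barrier above the reactant. The blind forecast of 33.0 kcal/mol for the barrier lies 12.7 kcal/mol under the calculated value. Comparing the two sides comes out as a -36.4 kcal/mol reaction energy. The way back from the ketene has a reverse barrier of 82.1 kcal/mol above the product.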